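Start at the reactant end of the path, with two intact ketenes and no bond yet changed: `COC(C)=[C:5]=[O:2].C[C:7](F)=[C:8]=O>>CO/C(C)=[C:5]1/[O:2][C:8](=O)[C@@:7]1(C)F`. The step drawn here, read from left to right, is a [2+2] cycloaddition of two ketenes to a 4-alkylidene beta-lactone (the diketene type).

Left-hand molecule, `COC(C)=[C:5]=[O:2]`: C5 is the ketene carbon, double-bonded to O2 on one side and on the other to a carbon carrying a methoxy group and a methyl group. Those two groups therefore sit next to a reacting atom, one position out from C5. O2 is a terminal oxygen here, bonded to C5 alone.

Right-hand molecule, `C[C:7](F)=[C:8]=O`: C8 is the ketene carbon, double-bonded to C7 and to an oxygen that carries no label. C7 is a reacting atom that bears its groups directly, a fluorine and a methyl group. C8 bears nothing beyond its two double-bond partners, and the same goes for C5.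

Now the bookkeeping. Two bonds form: C7-C5 joins the fluorine-bearing carbon of the right-hand ketene to the ketene carbon of the left-hand one, and C8-O2 joins the ketene carbon of the right-hand molecule to the oxygen of the left-hand one. Two bonds keep their atoms and change order: C7-C8 drops to a single bond, and C5-O2 drops to a single bond. Nothing breaks outright.

Note the mismatch between the partners: one ketene reacts across its carbon-oxygen double bond, the other across its carbon-carbon double bond. Each molecule puts two atoms into the product's ring.

The drawn product has a four-membered ring. Going round it: C5, O2, C8, C7, then back to C5. O2 is now a ring oxygen with single bonds to C5 and C8. C8 keeps its unlabelled oxygen as a carbonyl, which makes it the lactone carbon. C5 keeps its double bond to the carbon with the methoxy and methyl groups, and that double bond now stands outside the ring. C7 ends up with four different neighbours: fluorine, the methyl group, C5 and C8. It is drawn as a stereocentre with one definite configuration.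

How far a bond has come means the share that it has made of its change in Wiberg bond order between the path's two ends; energies are electronic, at B3LYP-D3(BJ)/def2-SVP, in the gas phase, counted from the complex of the two partners. 14.6 kcal/mol up to the saddle point, -44.0 kcal/mol from end to end of the path. The saddle point in numbers: C7-C5 1.98 Å (bond order 0.38) and C8-O2 2.42 Å (bond order 0.11). There the two forming bonds have come 25% of their way on the mean; in its class, 251 steps computed alike, the median is 33% and eight of ten lie between 26% and 44%: this step lies at the lower edge of that span, within a point of its end. Up to a reaction energy of -30.8 kcal/mol, their median, these steps make up the more downhill half, with saddle points at a median of 28%; the other half at 39%: in this class the bonds have come less far at the saddle points of the more downhill steps; this step is of the more downhill half. From class to class: of the 87 classes computed alike, the third whose median reaction energies are the most downhill (-107.9 kcal/mol to -31.5 kcal/mol) has its classes' saddle points at a median of 27%, the middle third 39%, the third at the uphill end (-9.5 kcal/mol to +39.7 kcal/mol) 51%; this step's class, at -30.8 kcal/mol, is of the middle third; for related steps textbooks know this direction, the more downhill the earlier the saddle point, as the Hammond postulate. Of every 100 steps of this step's class 97 have the bond in C7-C5's place further along at the saddle point, 0 the one in C8-O2's place, and in 3 the two are level or no call can be made; in this step C7-C5 is the further along. In this step's class the bonds have come within 11 points of the class's median in eight of ten or more of the steps: so much to allow for on a next step of the class; less far the more downhill that next step is.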